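The bonds to be made and broken stand in the labels of `CCC[c:8]1[n:3][n:9][cH:4][n:1][n:7]1.CO[C:5]#[CH:2]>>CCC[C@:8]12[N:3]=[N:9][C@H:4]([N:1]=[N:7]1)[CH:2]=[C:5]2OC`: C8-C5 and C4-C2 form, and no bond breaks outright. C8 carries the propyl group and C4 a hydrogen; C5 carries the methoxy group and C2 a hydrogen. What else has to change in the drawing? C8-N7 drops to a single bond, as do C8-N3, N1-C4 and N9-C4. N7-N1 rises to a double bond, and so does N3-N9, while C5-C2 drops to a double bond. In the product, C8 and C4 each keep two nitrogen neighbours and gain one carbon neighbour. As drawn, from left to right, this step is a Diels-Alder reaction of an azine with an alkyne.

What does any number for this step rest on? The saddle point and the minima on both sides were optimised at B3LYP-D3(BJ)/def2-SVP, and every other level named below is a single point on those structures. Two things are open. How high does the saddle point stand? And how far does that figure depend on the level used? Here the level is B3LYP-D3(BJ)/def2-SVP in the gas phase, energies are told in electronic energy and a barrier is measured from the separated molecules, save where something else is named.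

The calculation finds a 13.0 kcal/mol barrier at B3LYP-D3(BJ)/def2-SVP in the gas phase, in electronic energy, above the separated molecules. Does a second level, on the same structures, give another figure? Its single point yields a 13.7 kcal/mol barrier at M06-2X/6-31G(d)//B3LYP-D3(BJ)/def2-SVP in the gas phase, in electronic energy, above the separated molecules. A third level remains to be asked, and it brings a 10.3 kcal/mol barrier at PBE0-D3(BJ)/def2-SVP//B3LYP-D3(BJ)/def2-SVP in the gas phase, in electronic energy, above the separated molecules.

The same question stands for the two ends of the path: what energy separates the reactants from the product? The geometry's own level arrives at a reaction energy of -48.5 kcal/mol at B3LYP-D3(BJ)/def2-SVP in the gas phase, in electronic energy, between the separate, relaxed molecules of the two sides. The next single point brings a reaction energy of -52.0 kcal/mol at M06-2X/6-31G(d)//B3LYP-D3(BJ)/def2-SVP in the gas phase, in electronic energy, between the separate, relaxed molecules of the two sides. The remaining one brings a reaction energy of -57.4 kcal/mol at PBE0-D3(BJ)/def2-SVP//B3LYP-D3(BJ)/def2-SVP in the gas phase, in electronic energy, between the separate, relaxed molecules of the two sides.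

Now back to the barrier, with each single point set against the geometry's own level, in the same sequence: how large is each gap, and which way does it go? Going from B3LYP-D3(BJ)/def2-SVP to M06-2X/6-31G(d)//B3LYP-D3(BJ)/def2-SVP, in electronic energy in the gas phase, moves the barrier, counted from the separated molecules, by 0.7 kcal/mol: the two values count as about the same. For the remaining level, going from B3LYP-D3(BJ)/def2-SVP to PBE0-D3(BJ)/def2-SVP//B3LYP-D3(BJ)/def2-SVP, in electronic energy in the gas phase, lowers the barrier, counted from the separated molecules, by 2.7 kcal/mol.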